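A: Start with the ring in `O=[S:1]1(=O)[CH2:6][CH:4]=[CH:3][C@@H:2]1c1ccoc1`. It has five members: S1, C2, C3, C4 and C6. S1 carries two oxygens and is bonded to both C2 and C6. C2 bears a furyl ring, C6 is a plain methylene end, and C3 and C4 share the ring's double bond.

B: So the two ends around sulfur differ. What must change on the way to `C=C/C=C\c1ccoc1` and `O=S=O`?

A: C6-S1 and C2-S1 both break, so the sulfur leaves with its two oxygens. C3-C2 rises to a double bond, and C6-C4 rises to a double bond. C4-C3 drops to a single bond. The furyl ring and the two oxygens are spectators in the list of changing bonds.

B: Suppose you had only those drawings. Would you look for an intermediate?

A: The forecaster reasoned that orbital coupling would keep both bonds to sulfur partly engaged in one transition state. It concluded that the path should have one stage.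

B: And which end would give way sooner?

A: The furyl ring should delocalize the partial radical or cationic character developing at C2. C6 would have no such help. The forecaster expected C2-S1 to lengthen first, with C6-S1 lagging.

B: What about the height of the barrier and the place of the transition state?

A: The forecaster reasoned that two bonds to sulfur must break in a cyclic geometry, and that the furyl ring should still lower the barrier somewhat. The forecaster judged that the transition state should be central, with both carbon-sulfur bonds clearly stretched.

B: Good, now the calculation. What are the terms?

A: What follows is electronic energy at B3LYP-D3(BJ)/def2-SVP in the gas phase wherever nothing else is named, with each barrier counted from the minimum at the reactant end of the path. Also, by bond order is meant the Wiberg bond order in the IAO basis, by charge the IAO charge.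

B: Then look at the two bonds to sulfur on the way up.

A: Here is the ring on the climb: at 24% of the stretch of the path in which the bonds change the electronic energy at B3LYP-D3(BJ)/def2-SVP in the gas phase is 11.5 kcal/mol above the minimum at the reactant end of the path, with C6-S1 at 1.95 Å (bond order 0.66), C2-S1 at 2.20 Å (0.48).

B: How high is the top?

A: For the top of the path the calculation gives a barrier in electronic energy above the minimum at the reactant end of the path at B3LYP-D3(BJ)/def2-SVP in the gas phase that comes to 18.4 kcal/mol. Beside it stands a barrier in electronic energy above the minimum at the reactant end of the path at ωB97M-V/def2-TZVP//B3LYP-D3(BJ)/def2-SVP in the gas phase that comes to 33.9 kcal/mol. On the height, the blind forecast of 31.0 kcal/mol for the barrier in electronic energy above the minimum at the reactant end of the path at B3LYP-D3(BJ)/def2-SVP in the gas phase came out 12.6 kcal/mol too high.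

B: Where along the path does it lie?

A: The transition state comes at 51% of the stretch of the path in which the bonds change. The blind forecast that the transition state would be central holds: judged by how far the bond changes have come, the transition state is central.

B: And the sequence of the two bonds to sulfur?

A: C2-S1 is half changed at 39% of the stretch of the path in which the bonds change, and C6-S1 is half changed at 53% of that stretch. As for the sequence, the blind forecast that C2-S1 would change before C6-S1 along the path has the numbers leaning its way: they put C2-S1 ahead, though not by enough on every measure for a firm call.

B: What do the same two bonds look like past the saddle point?

A: On the way down to the products, at 73% of the stretch of the path in which the bonds change the electronic energy at B3LYP-D3(BJ)/def2-SVP in the gas phase is 14.4 kcal/mol above the minimum at the reactant end of the path, with C6-S1 at 2.50 Å (bond order 0.18), C2-S1 at 2.67 Å (0.11).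

B: And the shape of the whole path?

A: The blind forecast that the path would run in one stage holds: the path has a single stage.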